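In `C/[CH:8]=[S+:7]/[O-:4]` a methyl group sits on C8, a double bond joins C8 to S7, and S7 carries O4; S7 bears a positive formal charge and O4 a negative one. In `C[C:1]#[C:2]C` a methyl group stands on each of C1 and C2. In this step C8-C1 forms, O4-C2 forms, C1-C2 drops to a double bond, and C8-S7 drops to a single bond. The product `CC1=C(C)[C@H](C)SO1` holds a five-membered ring.

How high should the climb be? The forecaster reasoned that neither partner was strongly activated. It expected the triple bond to bend considerably on the way to the transition state. It also expected the methyl groups at both ends of the triple bond to add to the barrier.

How much energy should the step release? The forecaster reasoned that trading two pi bonds for two new sigma bonds would be strongly exothermic. It expected the weak sulfur-oxygen bond kept in the ring and the lost charge separation to stand against that trade.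

What does the saddle point cost? Unless something else is named, an energy here is an electronic energy at ωB97M-V/def2-TZVP on geometries from B3LYP-D3(BJ)/def2-SVP in the gas phase, and a barrier is counted from the separated molecules. The calculation finds a barrier of 23.1 kcal/mol in electronic energy above the separated molecules at ωB97M-V/def2-TZVP//B3LYP-D3(BJ)/def2-SVP in the gas phase. The blind forecast of 22.0 kcal/mol for the barrier in electronic energy above the separated molecules at ωB97M-V/def2-TZVP//B3LYP-D3(BJ)/def2-SVP in the gas phase was 1.1 kcal/mol too low, which counts as a hit.

And the step as a whole? It comes to a -50.4 kcal/mol reaction energy in electronic energy between the separate, relaxed molecules of the two sides at ωB97M-V/def2-TZVP//B3LYP-D3(BJ)/def2-SVP in the gas phase. The blind forecast of -40.0 kcal/mol for the reaction energy in electronic energy between the separate, relaxed molecules of the two sides at ωB97M-V/def2-TZVP//B3LYP-D3(BJ)/def2-SVP in the gas phase was 10.4 kcal/mol too high.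

What happens to the barrier when the kind of energy changes? Zero-point energy comes first, with a barrier of 24.6 kcal/mol in electronic energy with zero-point energy above the separated molecules at ωB97M-V/def2-TZVP//B3LYP-D3(BJ)/def2-SVP in the gas phase. Next stands a barrier of 23.7 kcal/mol in enthalpy above the separated molecules at ωB97M-V/def2-TZVP//B3LYP-D3(BJ)/def2-SVP in the gas phase. Free energy brings a barrier of 37.0 kcal/mol in free energy (harmonic, 1 atm) above the separated molecules at ωB97M-V/def2-TZVP//B3LYP-D3(BJ)/def2-SVP in the gas phase. Once the low modes are treated separately, the saddle point has a barrier of 36.6 kcal/mol in free energy (low modes after Grimme, 1 atm) above the separated molecules at ωB97M-V/def2-TZVP//B3LYP-D3(BJ)/def2-SVP in the gas phase.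

For a dissolved species, the standard state of a free energy is a concentration, unit molarity, where a gas takes a pressure. On that footing the same saddle point has a barrier of 35.1 kcal/mol in free energy (harmonic, 1 M) above the separated molecules at ωB97M-V/def2-TZVP//B3LYP-D3(BJ)/def2-SVP in the gas phase. The treatment of low modes then leads to a barrier of 34.7 kcal/mol in free energy (low modes after Grimme, 1 M) above the separated molecules at ωB97M-V/def2-TZVP//B3LYP-D3(BJ)/def2-SVP in the gas phase.

What do other levels make of the same geometries? With the saddle point and the minima on both sides kept as optimised at B3LYP-D3(BJ)/def2-SVP, the barrier in electronic energy above the separated molecules in the gas phase comes to 13.2 kcal/mol at B3LYP-D3(BJ)/def2-SVP, 20.5 kcal/mol at B3LYP-D3(BJ)/def2-TZVP, 17.7 kcal/mol at M06-2X/6-311+G(d,p), 18.2 kcal/mol at ωB97X-D/def2-SVP and 23.1 kcal/mol at ωB97M-V/def2-TZVP. Within one functional, going from B3LYP-D3(BJ)/def2-SVP to B3LYP-D3(BJ)/def2-TZVP//B3LYP-D3(BJ)/def2-SVP, in electronic energy in the gas phase, raises the barrier, counted from the separated molecules, by 7.3 kcal/mol. Across functionals, going from B3LYP-D3(BJ)/def2-SVP to M06-2X/6-311+G(d,p)//B3LYP-D3(BJ)/def2-SVP, in electronic energy in the gas phase, raises the barrier, counted from the separated molecules, by 4.5 kcal/mol. The remaining comparison is this: going from B3LYP-D3(BJ)/def2-SVP to ωB97X-D/def2-SVP//B3LYP-D3(BJ)/def2-SVP, in electronic energy in the gas phase, raises the barrier, counted from the separated molecules, by 5.0 kcal/mol.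

What does a surrounding continuum do? For acetonitrile, going from the gas phase to a conductor-like polarizable continuum model of acetonitrile at B3LYP-D3(BJ)/def2-SVP, in electronic energy, raises the barrier, counted from the separated molecules, by 3.0 kcal/mol, and going from the gas phase to the SMD (solvation model based on density) continuum model of acetonitrile at B3LYP-D3(BJ)/def2-SVP, in electronic energy, raises the barrier, counted from the separated molecules, by 3.0 kcal/mol. For toluene, going from the gas phase to a conductor-like polarizable continuum model of toluene at B3LYP-D3(BJ)/def2-SVP, in electronic energy, raises the barrier, counted from the separated molecules, by 1.6 kcal/mol, and going from the gas phase to the SMD (solvation model based on density) continuum model of toluene at B3LYP-D3(BJ)/def2-SVP, in electronic energy, raises the barrier, counted from the separated molecules, by 2.1 kcal/mol.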